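`CC/[CH:5]=[N+:3](/C)[CH2-:6].C[C:4]#[C:9]Br`

Bonds C5-C4 and C6-C9 are the ones to be made in `CC/[CH:5]=[N+:3](/C)[CH2-:6].C[C:4]#[C:9]Br>>CC[C@H:5]1[N:3](C)[CH2:6][C:9](Br)=[C:4]1C`, and no bond on either side has to be broken outright. On the left stand two molecules. The first, `[CH2-:6]/[N+:3](C)=[CH:5]\CC`, has a positive formal charge on N3, a negative formal charge on the methylene carbon C6, and a carbon-nitrogen double bond from N3 to C5. The second, `C[C:4]#[C:9]Br`, has a triple bond between C4 and C9. On the right stands one molecule, `CC[C@@H]1C(C)=C(Br)CN1C`, and it carries no formal charges.

As drawn, from left to right, this step is a 1,3-dipolar cycloaddition of an azomethine ylide to an alkyne.

The three atoms C5, N3 and C6 form a chain in the ylide, and each end of that chain meets one carbon of the alkyne: C5 meets C4, and C6 meets C9. C5-C4 forms, C6-C9 forms, and these two new bonds close a five-membered ring in the product, which runs through C5, N3, C6, C9 and C4 and back to C5. C5-N3 drops to a single bond. C4-C9, a triple bond in the alkyne, stands as a double bond in the product, and it is the one double bond of the ring.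

The reacting atoms bear the following groups. C5 carries an ethyl group and one hydrogen, and it keeps both; in the product it is a saturated ring carbon and a stereocentre, drawn with one configuration. N3 carries a methyl group, which stays on the ring nitrogen. C6 carries two hydrogens and has no carbon substituent of its own in the ylide. On the alkyne, C4 carries a methyl group and C9 carries the bromine atom. As drawn, the product therefore has the methyl-bearing alkene carbon C4 bonded to the ethyl-bearing carbon C5, and the bromine-bearing alkene carbon C9 bonded to the methylene carbon C6. At the saddle point the reacting atoms form a ring of five atoms.

Counted from the complex of the two partners, the energies are electronic, at B3LYP-D3(BJ)/def2-SVP in the gas phase; how far a bond has come is measured by the share made of its change in Wiberg bond order from end to end of the path. The barrier comes to 3.7 kcal/mol, the reaction energy to -84.9 kcal/mol. At the saddle point C5-C4 measures 2.68 Å (bond order 0.14) and C6-C9 measures 2.55 Å (bond order 0.17). At the saddle point the two forming bonds have come 15% of their way on the mean; its class, 123 steps computed alike, has a median of 21%, with eight of ten from 15% to 23%: this step lies at the lower edge of that span, within a point of its end. These steps split at their median reaction energy, -67.2 kcal/mol: the more downhill half has its saddle points at a median of 19%, the other half at 22%: in this class the bonds have come less far at the saddle points of the more downhill steps; this step is of the more downhill half. Beside two other classes computed alike, from the most downhill on, each with its median reaction energy and the median of how far the bonds have come at its saddle points: this step's class, 123 steps: -67.2 kcal/mol, 21%; a transfer of two hydrogens from an amine borane to a carbonyl group, 97 steps: -15.3 kcal/mol, 38%; a loss of dihydrogen from a five-membered ring (a 1,4-elimination across the ring), 128 steps: +10.1 kcal/mol, 47%. On a next step of this step's class allow for 6 points to either side of the class's median: eight of ten or more of its steps lie within that; less far the more downhill that next step is.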